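Look at the ring of atoms in which the bonds change: at the saddle point of this step it holds four reacting atoms, and you can pick them out of the reaction as drawn, `C[C:7](C)([O:2]N)[CH2:9][NH2:1]>>C[C:7](C)([NH2:1])[CH2:9][O:2]N`. A class here gathers steps in which the same bonds change; in this step a carbon-nitrogen bond forms, a carbon-oxygen bond forms, a carbon-nitrogen bond breaks and a carbon-oxygen bond breaks; its fellow members are steps that start from one molecule, from two public data sets, recomputed here. For the class it counts which bonds change and which of them share an atom, nothing else in the molecule; no member has more than 9 non-hydrogen atoms. What do you have at the start? The reactant `C[C:7](C)([O:2]N)[CH2:9][NH2:1]` is one small open-chain molecule with no formal charge on any atom. Its centre is C7, a carbon with no hydrogen, and it bears two methyl groups, the oxygen O2 and the methylene carbon C9. O2 links C7 to a terminal amino group, whose nitrogen carries no label because none of its bonds change. C9 bears two hydrogens and the nitrogen N1, and N1 is a primary amino group with two hydrogens of its own. Which atoms react? Two carbons, one oxygen and one nitrogen: C7, C9, O2 and N1. And which bonds change between them? C7-O2 breaks and C9-N1 breaks, while C7-N1 forms and C9-O2 forms. What do you get? In the product `C[C:7](C)([NH2:1])[CH2:9][O:2]N`, C7 now bears N1 as a primary amino group beside its two methyl groups, and the methylene carbon C9 now bears O2, the oxygen with the terminal amino group on it. Both barriers count from the minimum at the reactant end of the path, at B3LYP-D3(BJ)/def2-SVP, with geometries and harmonic frequencies of that level, as an ideal gas at 298.15 K and 1 atm; in this class one molecule passes through the saddle point. To reach a free energy of activation the electronic barrier is corrected for zero-point energy, for thermal enthalpy and, through minus the temperature times its change, for entropy. This step's barrier is 83.2 kcal/mol in electronic energy and 79.2 kcal/mol in free energy: a correction of -4.0 kcal/mol. The entropy term alone comes to -0.4 kcal/mol: a single molecule keeps its translation and nearly all its rotation on the way to the saddle point. In the 104 steps counted for this class the median correction is -4.1 kcal/mol, four in five from -5.5 kcal/mol to -2.4 kcal/mol; this step's correction lies inside that range. Taking 4.1 kcal/mol off the electronic barrier of each of these steps gave the one in free energy to within 1.7 kcal/mol in at least four cases in five: the margin to keep. Tried on this step: 83.2 kcal/mol with 4.1 kcal/mol taken off comes to 79.1 kcal/mol; the calculation gives 79.2 kcal/mol: 0.1 kcal/mol off, inside the margin.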